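I start where the forecaster started. The forecaster thought of a loss of methane from one ring carbon. I check that against the drawing. The reactant is `O=C1C[C@H:2]([CH3:7])[NH:6]1`, a four-membered ring. C2 carries both H2 and the methyl carbon C7, and it is bonded to N6. The products are `O=C1C[C-:2]=[NH+:6]1` and `[CH4:7]`. So C7-H2 forms, C2-H2 breaks and C7-C2 breaks. Three atoms, C2, C7 and H2, make up the reacting ring. What stays in the four-membered ring is a C2 with a formal negative charge next to a positively charged N6.

Now the forecaster's argument, step by step. The forecaster reasoned that two strong sigma bonds would be given up, and it reasoned that only one bond to hydrogen and a partial pi bond to nitrogen would come back. It expected the nitrogen lone pair to be the only help for the bare carbon, and it thought that the carbonyl group would compete for that lone pair. The forecaster concluded that the step should cost a great deal of energy. It expected the way back to have a barrier of its own, since the nitrogen donation should make the carbon a poorer partner for insertion. The forecaster inferred that the barrier would be the cost of the reaction with an extra amount on top. On geometry, the forecaster pictured a late transition state. It expected the bond to the methyl carbon to be stretched a long way, and it expected the hydrogen to be roughly midway in its transfer.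

That is the forecast. I move on to the calculation, geometry before energy. The path runs in one stage. At the saddle point the calculation gives 1.49 Å for C7-H2 and 1.18 Å for C2-H2 and 2.29 Å for C7-C2 at the transition state. For reference, the starting lengths are C7-C2 at 1.52 Å at the reactant end of the path and C2-H2 at 1.10 Å. So at the saddle point H2 lies nearer to C2 than the roughly midway position that the forecaster expected. The saddle point has a single imaginary frequency of 1090i cm-1. I ask which stretch carries that mode: of the stretching of the three forming and breaking bonds in the imaginary mode, C7-H2 makes up 83%.

How far have the bonds changed? One convention is needed here: by bond order is meant the Wiberg bond order in the IAO basis, by charge the IAO charge, at B3LYP-D3(BJ)/def2-SVP. With that settled, the three forming and breaking bonds have made 32% of their change in bond order on average at the transition state. The bond to nitrogen comes out with a C2-N6 bond order of 1.19.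

Now the energy. The convention: barriers are counted from the minimum at the reactant end of the path; unless something else is named they are given in electronic energy, in the gas phase, at ωB97M-V/def2-TZVP//B3LYP-D3(BJ)/def2-SVP. The calculation gives a barrier of 91.1 kcal/mol in electronic energy above the minimum at the reactant end of the path at ωB97M-V/def2-TZVP//B3LYP-D3(BJ)/def2-SVP in the gas phase. For the whole step it gives a reaction energy of 59.9 kcal/mol in electronic energy between the minima at the two ends of the path at ωB97M-V/def2-TZVP//B3LYP-D3(BJ)/def2-SVP in the gas phase.

I go through the guesses one at a time. On the new bond to hydrogen: the blind forecast of 1.40 Å for C7-H2 at the transition state came out 0.09 Å too short, which counts as a hit. On the bond to the methyl carbon: the forecast of 2.20 Å for C7-C2 came out 0.09 Å too short, which counts as a hit. On the place of the saddle point along the path: the blind forecast that the transition state would be late does not hold: this is an early transition state. On the height: the blind forecast of 82.0 kcal/mol for the barrier in electronic energy above the minimum at the reactant end of the path at ωB97M-V/def2-TZVP//B3LYP-D3(BJ)/def2-SVP in the gas phase came out 9.1 kcal/mol too low.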